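`[H]/N=[C:4](/C)[NH:7]/[C:6](N)=[N:9]/C`

Start with the groups, and read them off the drawing. C4 carries a methyl group and a nitrogen that bears one hydrogen, C6 carries an amino group, and N9, double-bonded to C6, carries a methyl group; you can find all of it in this reaction: `[H]/N=[C:4](/C)[NH:7]/[C:6](N)=[N:9]/C>>[H]/N=[C:4](/C)[N:9](C)/[C:6](N)=[N:7]/[H]`. In this step a carbon-nitrogen bond forms, a carbon-nitrogen bond breaks, a carbon-nitrogen single bond becomes a double bond and a carbon-nitrogen double bond becomes a single bond; the steps of its class, steps that start from one molecule, taken from two public data sets and computed anew, all share this pattern of bonds between the same elements. The class takes in which changing bonds share an atom and leaves out all else in a structure; in size the members go up to 9 non-hydrogen atoms. What is the reactant, then? It is an open chain in which N7, bearing one hydrogen, links C4 and C6, so each of those two carbons has a double bond to one nitrogen and a single bond to N7. Where is the change? Look at N9 and C4: they stand three bonds apart through C6 and N7, and C4-N9 forms in this step. N7-C4 breaks in the same step. What happens on the other side of the chain? N7-C6 rises to a double bond and C6-N9 drops to a single bond. The reacting atoms C4, N7, C6 and N9 form a ring of four atoms at the saddle point. And what is new in the product? N9 now bridges C4 and C6 and bears its methyl group as a third substituent, while N7 is a terminal nitrogen with its one hydrogen, bonded to C6 alone. Both barriers are electronic energies in the gas phase, counted from the minimum at the reactant end of the path, on geometries from B3LYP-D3(BJ)/def2-SVP. This step's barrier is 46.1 kcal/mol at M06-2X/def2-TZVP and 44.4 kcal/mol at ωB97M-V/def2-TZVP: it moves by -1.7 kcal/mol. Eight of ten of the 83 steps of its class computed alike show a move between -2.7 kcal/mol and -1.2 kcal/mol, with a median of -1.7 kcal/mol: this step lies inside that span. What to allow for on a next step of this class computed alike: 1.0 kcal/mol around the barrier at M06-2X/def2-TZVP with the class's median added, as in eight of ten or more of these steps. Taken as it is, this step's barrier at M06-2X/def2-TZVP misses the one at ωB97M-V/def2-TZVP by 1.7 kcal/mol; the class's median added gives a sum of 44.4 kcal/mol, 0.0 kcal/mol away: within the allowance. This step is itself among the 83 steps counted.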